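What does the step `Cl[c:3]1o[cH:5][cH:6][cH:1]1.C[N:4]=[O:2]>>C[N:4]1[C@@H:5]2O[C@@:3](Cl)([CH:1]=[CH:6]2)[O:2]1` do to its bonds, and what does the calculation give for it? No bond has to be broken outright, and two have to be made: C5-N4 and C3-O2. As drawn, from left to right, this step is a hetero-Diels-Alder reaction of a diene with a heterodienophile. The diene is the ring of the chlorofuran `Cl[c:3]1[cH:1][cH:6][cH:5]o1`, with C3 and C5 at its two ends, each joined to the ring oxygen. C3 carries the chlorine and C5 a hydrogen. The heterodienophile is nitrosomethane `C[N:4]=[O:2]`, in which N4 carries the methyl group and a double bond to O2. The product is the bicyclic `C[N:4]1[O:2][C@:3]2(Cl)[CH:1]=[CH:6][C@H:5]1O2`. In it, C1-C3 drops to a single bond, C5-C6 drops to a single bond, N4-O2 drops to a single bond, and C6-C1 rises to a double bond. A new six-membered ring runs through C3, C1, C6, C5, N4 and O2, and the former ring oxygen bridges C3 and C5 across it.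

Each reaction energy is taken between the separate, relaxed molecules of the two sides; only the level of the energy changes: the geometries are those of B3LYP-D3(BJ)/def2-SVP; electronic energies in the gas phase are used throughout. For this step the calculation gives a reaction energy of 0.7 kcal/mol at B3LYP/def2-SVP and of -4.8 kcal/mol at B3LYP-D3(BJ)/def2-SVP: the reaction energy shifts by -5.5 kcal/mol; the two levels give the reaction energy opposite signs. Among the 648 steps counted for this class, the median shift is -6.7 kcal/mol and eight of ten fall between -8.3 kcal/mol and -5.1 kcal/mol; this step is among those counted and lies inside that span. For a further step of this class, take 6.7 kcal/mol off its reaction energy at B3LYP/def2-SVP to estimate the one at B3LYP-D3(BJ)/def2-SVP, give or take 1.6 kcal/mol, as far as that span reaches from the median; it is the shift's spread that the margin measures: how near either level comes to the true value is another matter. For this step the rule yields 0.7 kcal/mol less 6.7 kcal/mol, that is -6.0 kcal/mol; at B3LYP-D3(BJ)/def2-SVP the calculation gives -4.8 kcal/mol, a gap of 1.2 kcal/mol, inside the margin.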